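In `NC(=O)[C@H:1]([CH:4]=[CH2:2])[O:5][C:6](C(F)(F)F)=[NH:3]>>NC(=O)/[CH:1]=[CH:4]/[CH2:2][NH:3][C:6](C(F)(F)F)=[O:5]`, C1 carries the carboxamide group, a hydrogen, O5 and a vinyl group made of C4 and its terminal methylene C2. On the other side of O5 stands C6, which bears the trifluoromethyl group and a double bond to N3, and N3 bears a hydrogen. The atoms N3, C6, O5, C1, C4 and C2 form a chain of six, so its two ends can meet. As drawn, from left to right, this step is a [3,3]-sigmatropic rearrangement of an allylic imidate to an amide (the Overman type). N3-C2 forms and O5-C1 breaks. Along the same chain, C6-O5 rises to a double bond, N3-C6 drops to a single bond, C1-C4 rises to a double bond and C4-C2 drops to a single bond. At the saddle point these six atoms form a ring with the chair shape.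

How high is the barrier of this step, and to which kind of energy does that height belong? How far does the number move when the kind of energy changes, and how far when the level changes on the same geometries?

Unless the sentence names something else, read every energy as electronic energy at ωB97M-V/def2-TZVP on geometries from B3LYP-D3(BJ)/def2-SVP in the gas phase and every barrier as measured from the reactant at its lowest located minimum. The calculation gives the step a barrier of 34.6 kcal/mol above the reactant at its lowest located minimum, in electronic energy at ωB97M-V/def2-TZVP//B3LYP-D3(BJ)/def2-SVP in the gas phase. The next rung of the ladder is a barrier of 33.3 kcal/mol above the reactant at its lowest located minimum, in electronic energy with zero-point energy at ωB97M-V/def2-TZVP//B3LYP-D3(BJ)/def2-SVP in the gas phase. Above that rung comes a barrier of 33.0 kcal/mol above the reactant at its lowest located minimum, in enthalpy at ωB97M-V/def2-TZVP//B3LYP-D3(BJ)/def2-SVP in the gas phase.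

The free energy of activation is the Gibbs free energy of the saddle point minus that of the reactant. For this step it comes out as a barrier of 34.1 kcal/mol above the reactant at its lowest located minimum, in free energy (harmonic, 1 atm) at ωB97M-V/def2-TZVP//B3LYP-D3(BJ)/def2-SVP in the gas phase. The treatment of the low modes brings a barrier of 33.9 kcal/mol above the reactant at its lowest located minimum, in free energy (low modes after Grimme, 1 atm) at ωB97M-V/def2-TZVP//B3LYP-D3(BJ)/def2-SVP in the gas phase. The standard state is the last setting, and the two values there are a barrier of 34.1 kcal/mol above the reactant at its lowest located minimum, in free energy (harmonic, 1 M) at ωB97M-V/def2-TZVP//B3LYP-D3(BJ)/def2-SVP in the gas phase and a barrier of 33.9 kcal/mol above the reactant at its lowest located minimum, in free energy (low modes after Grimme, 1 M) at ωB97M-V/def2-TZVP//B3LYP-D3(BJ)/def2-SVP in the gas phase.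

The same rungs can also be taken at the level of the geometries. Going from electronic energy to electronic energy with zero-point energy at B3LYP-D3(BJ)/def2-SVP in the gas phase lowers the barrier, counted from the reactant at its lowest located minimum, by 1.3 kcal/mol. Going from electronic energy to enthalpy at B3LYP-D3(BJ)/def2-SVP in the gas phase lowers the barrier, counted from the reactant at its lowest located minimum, by 1.6 kcal/mol. Going from electronic energy to free energy (harmonic, 1 atm) at B3LYP-D3(BJ)/def2-SVP in the gas phase moves the barrier, counted from the reactant at its lowest located minimum, by 0.5 kcal/mol: the two values count as about the same.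

What remains is the level itself. Keeping the structures of the saddle point and of the minima on both sides as B3LYP-D3(BJ)/def2-SVP gave them, the barrier in electronic energy above the reactant at its lowest located minimum in the gas phase is 29.7 kcal/mol at B3LYP-D3(BJ)/def2-SVP, 33.3 kcal/mol at ωB97X-D/6-311+G(d,p), 36.4 kcal/mol at ωB97X-D/def2-SVP and 34.6 kcal/mol at ωB97M-V/def2-TZVP. Two of these values can also be put as shifts. With B3LYP-D3(BJ)/def2-SVP as the reference, ωB97X-D/6-311+G(d,p)//B3LYP-D3(BJ)/def2-SVP gives a barrier, counted from the reactant at its lowest located minimum, that is 3.6 kcal/mol higher, in electronic energy in the gas phase. With B3LYP-D3(BJ)/def2-SVP as the reference, ωB97X-D/def2-SVP//B3LYP-D3(BJ)/def2-SVP gives a barrier, counted from the reactant at its lowest located minimum, that is 6.7 kcal/mol higher, in electronic energy in the gas phase.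

Where does the step lead? The step has a reaction energy of -24.3 kcal/mol between the minima at the two ends of the path, in electronic energy at ωB97M-V/def2-TZVP//B3LYP-D3(BJ)/def2-SVP in the gas phase. It also has a reaction energy of -26.3 kcal/mol between the minima at the two ends of the path, in electronic energy at B3LYP-D3(BJ)/def2-SVP in the gas phase.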